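In the step `C[C:7](=O)/[C:1](C)=[C:9](/C)[C:3](N)=O>>C[C:7](=O)[C:3](N)=O.C[C:9]#[C:1]C`, which bonds between the labelled atoms have to be made and broken, how high is the barrier, and what margin belongs on a further step of the same class?

What changes in this step is this: a carbon-carbon bond forms, two carbon-carbon bonds break and a carbon-carbon double bond becomes a triple bond; the class of this step holds steps that start from one molecule, taken from a public data set and computed anew, that share one pattern of such changes with it. Of a structure only the changing bonds, and which of them have an atom in common, decide on membership; 10 non-hydrogen atoms is the largest member's size.

The bond to be made is C3-C7, and the bonds to be broken are C3-C9 and C7-C1; C9-C1 rises to a triple bond. The reactant is one open-chain molecule whose four reacting carbons run C7, C1, C9, C3 in that order, with the carbon-carbon double bond in the middle of the run. Both ends of the run are carbonyl carbons. C7 is the ketone carbon of an acetyl group: it bears a methyl group and a doubly bonded oxygen, and its third bond goes to C1. C3 is the carbon of a primary amide: it bears the amino group and a doubly bonded oxygen, and its third bond goes to C9. C1 and C9 each carry one methyl group, and neither of them bears a hydrogen. As drawn, the acetyl group on C1 and the amide group on C9 stand cis across the double bond. At the saddle point C3, C7, C1 and C9 form a ring of four atoms, in which C3-C7 shares C7 with C7-C1 and C3 with C3-C9, and C9-C1 closes the ring between the two bonds that break. The step ends in two molecules: `C[C:7](=O)[C:3](N)=O`, where the new C3-C7 bond joins the ketone carbon directly to the amide carbon, and `C[C:9]#[C:1]C`, dimethylacetylene, where C9 and C1 each bear one methyl group and the triple bond.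

Measured from the minimum at the reactant end of the path, the two barriers share one level, B3LYP-D3(BJ)/def2-SVP, which also gave geometries and harmonic frequencies; the gas counts as ideal, 1 atm, 298.15 K; in this class one molecule passes through the saddle point. Zero-point energy, thermal enthalpy and entropy all change on the way up; the first two changes, and minus the temperature times the third, make the electronic barrier a free energy of activation. A correction of -1.7 kcal/mol leads from this step's barrier of 89.2 kcal/mol in electronic energy to 87.5 kcal/mol in free energy. The class is counted over 52 steps: their median correction is -3.0 kcal/mol, and four in five of them fall between -4.0 kcal/mol and -2.1 kcal/mol; the step told here lies over that range. An estimate for a further step of the class: its electronic barrier with 3.0 kcal/mol taken off, give or take 1.0 kcal/mol; at least four counted steps in five bear that out. On this step the rule predicts 86.2 kcal/mol, the calculation finds 87.5 kcal/mol, 1.3 kcal/mol away, outside the margin.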